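What can be read off the drawing comes before any number. The cyclopropyl member reacts as `C1CC1[N+:1](=[CH2:2])[O-:9].C1C[CH:8]=[CH:7]O1>>C1C[C@H:8]2[O:9][N:1](C3CC3)[CH2:2][C@H:7]2O1`. Its nitrone is `[CH2:2]=[N+:1]([O-:9])C1CC1`: N1 carries the cyclopropyl ring, the methylene end C2 and the oxygen O9. The partner `[CH:8]1=[CH:7]OCC1` is a ring of five atoms holding the double bond between C7 and C8, and C7 bears the ring oxygen. Two bonds form, C2-C7 and O9-C8, and a new ring closes. The other member starts from `[CH2:2]=[N+:1]([O-:9])CC(=O)OC`, with a (methoxycarbonyl)methyl group on N1 and the same alkene. The varied group stands on N1, which takes no new bond; C2 and O9, its neighbours, each take one. The ester carbonyl sits one carbon away from N1.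

What does this one change do to the barrier? The forecaster reasoned that the ring oxygen would feed its lone pair into the double bond. It reasoned that the filled orbital of the alkene would meet the empty orbital of the nitrone, and that whatever lowered that empty orbital should speed the reaction. The ester carbonyl was expected to drain density from N1 and lower that level. The cyclopropyl ring was expected to push density toward N1 and raise it slightly. The forecaster assumed that this electronic effect would decide. The forecaster concluded that the (methoxycarbonyl)methyl member would have the lower barrier, and that the gap would be of a size it could name.

The setting, unless another is named: electronic energy, ωB97M-V/def2-TZVP//B3LYP-D3(BJ)/def2-SVP, the gas phase, with a barrier measured from the separated molecules. On the direction, the blind forecast that the (methoxycarbonyl)methyl member would have the lower barrier holds: the barrier in electronic energy above the separated molecules at ωB97M-V/def2-TZVP//B3LYP-D3(BJ)/def2-SVP in the gas phase for the cyclopropyl member, 15.2 kcal/mol, is higher than that for the (methoxycarbonyl)methyl member, 12.2 kcal/mol. As to the size of the difference, the blind forecast of 1.5 kcal/mol for the gap by which the (methoxycarbonyl)methyl member would lie below the other, both barriers taken in electronic energy above the separated molecules at ωB97M-V/def2-TZVP//B3LYP-D3(BJ)/def2-SVP in the gas phase, came out 1.5 kcal/mol too small, which counts as a hit. Stated from one member to the other, the barrier in electronic energy above the separated molecules at ωB97M-V/def2-TZVP//B3LYP-D3(BJ)/def2-SVP in the gas phase of the (methoxycarbonyl)methyl member lies 3.0 kcal/mol below that of the cyclopropyl member.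

Two barriers leave open what the saddle points look like. C2 stands next to the varied group. The next bond to ask about is C2-C7. C2-C7 at the transition state of the (methoxycarbonyl)methyl member, 2.17 Å, is longer than that bond at the transition state of the cyclopropyl member, 2.12 Å. What of O9, the other neighbour of N1? The two saddle points show lengths of 2.12 Å for C2-C7 and 2.14 Å for O9-C8 at the transition state of the cyclopropyl member, and lengths of 2.17 Å for C2-C7 and 2.15 Å for O9-C8 at the transition state of the (methoxycarbonyl)methyl member.

How far has the step come at that point in each member? The transition state is early in both members. Bond orders are Wiberg bond orders in the IAO basis, at B3LYP-D3(BJ)/def2-SVP. Read on that scale, the two members are about the same in the O9-C8 distance, the mean share of their change in bond order that the two forming bonds have made and the synchronicity, all at the transition state.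

Where does each path end? The reaction energy in electronic energy between the separate, relaxed molecules of the two sides at ωB97M-V/def2-TZVP//B3LYP-D3(BJ)/def2-SVP in the gas phase for the (methoxycarbonyl)methyl member, -40.5 kcal/mol, is lower than that for the cyclopropyl member, -37.0 kcal/mol.

One question is left: how much of the gap between the barriers hangs on the method? The barrier in electronic energy above the separated molecules at B3LYP-D3(BJ)/def2-SVP in the gas phase for the (methoxycarbonyl)methyl member, 5.9 kcal/mol, is lower than that for the cyclopropyl member, 9.8 kcal/mol.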